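I start with the ring of atoms in which the bonds change, and I read it off the reaction as drawn: `[CH2:7]=[S+:6][O-:5].COC(=O)[C:3]#[C:1]c1ccccc1>>COC(=O)[C:3]1=[C:1](c2ccccc2)[O:5][S:6][CH2:7]1`. At the saddle point the reacting atoms form a ring of five atoms: C7, S6, O5, C1 and C3.

As drawn, from left to right, this step is a 1,3-dipolar cycloaddition of a sulfine (a thiocarbonyl oxide) to an alkyne.

Now the structures, atom by atom. C7 is the methylene end of the sulfine. S6 carries a formal positive charge and O5 a formal negative charge. In the alkyne, C1 carries the phenyl ring and C3 carries the ester group. Two bonds form: C7-C3 and O5-C1. C7-S6 drops to a single bond. C3-C1 is a triple bond on the left and a double bond on the right. The formal charges are gone in the product.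

That settles the drawing. Next, the method. The saddle point and the minima on both sides were optimised at B3LYP-D3(BJ)/def2-SVP. Each other level here is a single point on those geometries. What does each of those levels do to the barrier? How high is the barrier at each one? What happens to the reaction energy? I need energies now. The level is B3LYP-D3(BJ)/def2-SVP in the gas phase and the energies are given in electronic energy, unless something else is named; a barrier is counted from the separated molecules.

I fix my order: one basis set after another, and I start with the shifts. In electronic energy in the gas phase, the change from B3LYP-D3(BJ)/def2-SVP to B3LYP-D3(BJ)/6-31G(d)//B3LYP-D3(BJ)/def2-SVP moves the barrier, counted from the separated molecules, by 0.2 kcal/mol, which counts as about the same. I turn to a new functional and a new basis set. In electronic energy in the gas phase, the change from B3LYP-D3(BJ)/def2-SVP to M06-2X/6-311+G(d,p)//B3LYP-D3(BJ)/def2-SVP raises the barrier, counted from the separated molecules, by 5.4 kcal/mol. The next level shares that basis set. In electronic energy in the gas phase, the change from B3LYP-D3(BJ)/def2-SVP to ωB97X-D/6-311+G(d,p)//B3LYP-D3(BJ)/def2-SVP raises the barrier, counted from the separated molecules, by 8.0 kcal/mol. My last level has a basis set of its own. In electronic energy in the gas phase, the change from B3LYP-D3(BJ)/def2-SVP to ωB97M-V/def2-TZVP//B3LYP-D3(BJ)/def2-SVP raises the barrier, counted from the separated molecules, by 11.2 kcal/mol.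

Now the barriers themselves, in the same order. The step starts my notes with a barrier in electronic energy above the separated molecules at B3LYP-D3(BJ)/def2-SVP in the gas phase that comes to 8.2 kcal/mol. Then I write down a barrier in electronic energy above the separated molecules at B3LYP-D3(BJ)/6-31G(d)//B3LYP-D3(BJ)/def2-SVP in the gas phase that comes to 8.4 kcal/mol. Next I note a barrier in electronic energy above the separated molecules at M06-2X/6-311+G(d,p)//B3LYP-D3(BJ)/def2-SVP in the gas phase that comes to 13.6 kcal/mol. Beside it goes a barrier in electronic energy above the separated molecules at ωB97X-D/6-311+G(d,p)//B3LYP-D3(BJ)/def2-SVP in the gas phase that comes to 16.2 kcal/mol. My line of barriers closes with a barrier in electronic energy above the separated molecules at ωB97M-V/def2-TZVP//B3LYP-D3(BJ)/def2-SVP in the gas phase that comes to 19.3 kcal/mol.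

One question remains: what separates the two sides of the step? I keep the same order. The step has a -70.1 kcal/mol reaction energy in electronic energy between the separate, relaxed molecules of the two sides at B3LYP-D3(BJ)/def2-SVP in the gas phase. Then I write down a -68.4 kcal/mol reaction energy in electronic energy between the separate, relaxed molecules of the two sides at B3LYP-D3(BJ)/6-31G(d)//B3LYP-D3(BJ)/def2-SVP in the gas phase. Next I note a -67.8 kcal/mol reaction energy in electronic energy between the separate, relaxed molecules of the two sides at M06-2X/6-311+G(d,p)//B3LYP-D3(BJ)/def2-SVP in the gas phase. Beside it goes a -64.7 kcal/mol reaction energy in electronic energy between the separate, relaxed molecules of the two sides at ωB97X-D/6-311+G(d,p)//B3LYP-D3(BJ)/def2-SVP in the gas phase. My line closes with a -56.6 kcal/mol reaction energy in electronic energy between the separate, relaxed molecules of the two sides at ωB97M-V/def2-TZVP//B3LYP-D3(BJ)/def2-SVP in the gas phase.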